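`C[C:8](C)=[N:4]/[CH:2]=[C:1](/C)N`

Four atoms carry every change in this step: C1, C2, N4 and C8, and at the saddle point they form a ring of four atoms. The open-chain reactant `C[C:8](C)=[N:4]/[CH:2]=[C:1](/C)N` holds them in a row. C1 bears a methyl group and an amino group and is doubly bonded to C2; C2 carries one hydrogen and is singly bonded to N4; N4 is doubly bonded to C8, which bears two methyl groups. The two ends of this row, C1 and C8, are unconnected in the reactant. In the product `C[C:8]1(C)[N:4]=[CH:2][C:1]1(C)N` they are joined, so a four-membered ring closes. The whole reaction is `C[C:8](C)=[N:4]/[CH:2]=[C:1](/C)N>>C[C:8]1(C)[N:4]=[CH:2][C:1]1(C)N`. Reading the drawn structures bond by bond, C1-C8 forms, C1-C2 drops to a single bond, C2-N4 rises to a double bond, and C8-N4 drops to a single bond. Both C1 and C8 end with four single bonds each.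

How high is the barrier to this closure, and what does the product cost against the open chain? An energy needs a convention: what follows is electronic energy at B3LYP-D3(BJ)/def2-SVP in the gas phase wherever nothing else is named, with each barrier counted from the minimum at the reactant end of the path. The saddle point and the two minima were optimised there, and the ring closure comes out with a 50.7 kcal/mol barrier in electronic energy above the minimum at the reactant end of the path at B3LYP-D3(BJ)/def2-SVP in the gas phase. Between the two minima the same treatment yields a 15.6 kcal/mol reaction energy in electronic energy between the minima at the two ends of the path at B3LYP-D3(BJ)/def2-SVP in the gas phase.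

How does each number move when the level changes and the geometries stay? Single points without the dispersion term come next, and they give a 52.1 kcal/mol barrier in electronic energy above the minimum at the reactant end of the path at B3LYP/def2-SVP//B3LYP-D3(BJ)/def2-SVP in the gas phase. For the two minima they give a 17.0 kcal/mol reaction energy in electronic energy between the minima at the two ends of the path at B3LYP/def2-SVP//B3LYP-D3(BJ)/def2-SVP in the gas phase. As for the dispersion term itself, at B3LYP-D3(BJ)/def2-SVP, in electronic energy, the D3(BJ) dispersion term lowers the barrier, counted from the minimum at the reactant end of the path, by 1.4 kcal/mol. The third level differs in functional and in basis set, and its single points give a 53.6 kcal/mol barrier in electronic energy above the minimum at the reactant end of the path at M06-2X/def2-TZVP//B3LYP-D3(BJ)/def2-SVP in the gas phase. The product then lies at a 12.8 kcal/mol reaction energy in electronic energy between the minima at the two ends of the path at M06-2X/def2-TZVP//B3LYP-D3(BJ)/def2-SVP in the gas phase. Set against the level of the geometry, in electronic energy in the gas phase, the change from B3LYP-D3(BJ)/def2-SVP to M06-2X/def2-TZVP//B3LYP-D3(BJ)/def2-SVP raises the barrier, counted from the minimum at the reactant end of the path, by 2.9 kcal/mol.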